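Looking at the two drawn molecules, the forecaster thought of a ring closure in which nothing has to break outright. The starting materials are plain enough: partner A is `CC(=O)[C:6]#[N+:8][O-:9]`, which bears C6, N8 and O9, and partner B is `O=C/[CH:4]=[CH:5]/C(F)(F)F`, which bears C4 and C5. In partner A an acetyl group sits on C6, and C6 is tied through N8 to the oxygen O9. In partner B the aldehyde group hangs on C4 and the trifluoromethyl group on C5. The product `CC(=O)[C:6]1=[N:8][O:9][C@@H:5](C(F)(F)F)[C@@H:4]1C=O` is a ring of five atoms, built from C6, N8, O9, C5 and C4. To get there, C6-C4 forms and O9-C5 forms.

The forecaster reasoned that the acetyl group pulls electron density out of the three-atom unit. It reasoned that the aldehyde and the trifluoromethyl group do the same to the alkene, so that both molecules should be short of electrons. Such a pairing was expected to weaken the orbital interaction that normally carries this kind of ring closure. The forecaster concluded that the barrier should lie somewhat above the usual value for this kind of addition, and it expected the cost of joining two molecules into one to come on top.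

For the geometry, the forecaster mistook the carbon end of the three-atom unit for the better nucleophile, which in a nitrile oxide such as partner A is the oxygen end. It wrongly thought C4, next to the aldehyde, to be the alkene carbon that takes electrons more readily (the aldehyde gives that role to the far carbon, C5), so on these premises the new carbon-carbon contact should be the tighter of the two. The forecaster argued that the oxygen end is the less polarizable one and that its new bond should therefore still be longer at the top of the hill. The forecaster pictured both new bonds as still stretched beyond their final lengths but the alkene as already bent out of shape, so it expected a transition state neither clearly near the start nor near the end, and it settled on central.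

Now to the optimised saddle point, where the reacting atoms make a ring of five atoms and the vibrational analysis shows a single imaginary frequency of 357i cm-1. The carbon-carbon contact comes out as C6-C4 at 2.22 Å at the transition state. On this distance, the forecast of 2.20 Å for C6-C4 was 0.02 Å too short, which counts as a hit. For reference, the finished ring has C6-C4 at 1.51 Å at the product end of the path. The oxygen end of partner A comes next, and the saddle point has O9-C5 at 2.34 Å at the transition state. The forecast of 2.45 Å for O9-C5 was 0.11 Å too long, which counts as a hit. In the finished ring the calculation finds O9-C5 at 1.45 Å at the product end of the path.

How much does the climb cost? A word on conventions is needed here: unless something else is named, an energy here is a free energy (low modes after Grimme, 1 atm) at M06-2X/def2-TZVP on geometries from B3LYP-D3(BJ)/def2-SVP in the gas phase, and a barrier is counted from the separated molecules. The climb for the two partners comes out as a barrier of 25.7 kcal/mol in free energy (low modes after Grimme, 1 atm) above the separated molecules at M06-2X/def2-TZVP//B3LYP-D3(BJ)/def2-SVP in the gas phase. As for the height, the blind forecast of 24.0 kcal/mol for the barrier in free energy (low modes after Grimme, 1 atm) above the separated molecules at M06-2X/def2-TZVP//B3LYP-D3(BJ)/def2-SVP in the gas phase was 1.7 kcal/mol too low, which counts as a hit. The ring closure as a whole comes with a -31.2 kcal/mol reaction energy in free energy (low modes after Grimme, 1 atm) between the separate, relaxed molecules of the two sides at M06-2X/def2-TZVP//B3LYP-D3(BJ)/def2-SVP in the gas phase.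

What remains is how far the bonding has come at the top. For the counting, charges are IAO charges and bond orders are Wiberg bond orders in the IAO basis, at B3LYP-D3(BJ)/def2-SVP. The two new contacts appear as C6-C4 with a bond order of 0.26 at the transition state and O9-C5 with a bond order of 0.21. The old alkene bond stands as C4-C5 with a bond order of 1.59. Measured against the whole change, the two forming bonds have made 25% of their change in bond order on average. Where the saddle point sits along the way: the blind forecast that the transition state would be central does not hold: the saddle point is early.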